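What changes between the two sides of this step, atom by atom? Let us take the drawing slowly and start with what sits on the reacting atoms: `C[C:6](=[O:9])[SiH2:4]C1CCC1>>C[C:6][O:9][SiH2:4]C1CCC1`. The step drawn here, read from left to right, is a 1,2-shift of silicon from carbon to oxygen in an acylsilane. On the left stands one molecule, an acylsilane with C6 as its carbonyl carbon. C6 carries a methyl group, a double bond to O9 and a single bond to Si4. Si4 carries two hydrogens and a cyclobutyl group, joined through one ring carbon. On the right stands one molecule again, a carbene with an oxygen-bound silyl group. C6 there has two neighbours, the methyl carbon and O9, and it bears no hydrogen. O9 links C6 to Si4 through two single bonds. The new bond on the product side is Si4-O9. The bond that is gone is Si4-C6. C6-O9 drops to a single bond. Reaction energies are differences between the reactant and the product, each at its lowest located minimum; the geometries come from B3LYP-D3(BJ)/def2-SVP and stay the same at both levels; all energies are electronic energies in the gas phase. This step's reaction energy reads 32.1 kcal/mol at B3LYP/def2-SVP and 33.0 kcal/mol at B3LYP-D3(BJ)/def2-SVP: the reaction energy shifts by +0.9 kcal/mol. Over 105 counted steps of this class, shifts run from +0.9 kcal/mol to +2.8 kcal/mol in eight cases of ten, with a median of +1.8 kcal/mol; this step is among those counted and lies at the lower end of that span. With a further step of this class in hand, add 1.8 kcal/mol to its reaction energy at B3LYP/def2-SVP to estimate the one at B3LYP-D3(BJ)/def2-SVP, allowing 1.0 kcal/mol, as far as that span reaches from the median; that margin is on the change of level alone. Applied to this step, the rule turns 32.1 kcal/mol into 33.9 kcal/mol (plus 1.8 kcal/mol), against 33.0 kcal/mol at B3LYP-D3(BJ)/def2-SVP; the difference, 0.9 kcal/mol, is inside the margin.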